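`C[C@@:2]1(c2c(F)c(F)c(F)c(F)c2F)[CH:7]=[CH:1][O:5]1>>C/[C:2](c1c(F)c(F)c(F)c(F)c1F)=[CH:7]/[CH:1]=[O:5]`

`C[C@:2]1(c2ccc(C#N)cc2)[CH:7]=[CH:1][O:5]1>>C/[C:2](c1ccc(C#N)cc1)=[CH:7]/[CH:1]=[O:5]`

The pair shown is made of two reactions of a single class: each time, from left to right as drawn, a four-electron ring opening of a 2H-oxete.

The single change between the two structures is the group on C2: the pentafluorophenyl member has a benzene ring with five fluorine atoms, the 4-cyanophenyl member a benzene ring with one cyano group para to C2. In each member the left-hand side is a four-membered ring of three carbons and one oxygen, with one double bond in the ring. The ring runs from C2 to C7, on to C1, on to O5 and back to C2, and C1-C7 is its double bond; a methyl group and the aryl group share C2, which is a stereocentre. The right-hand side is an open chain, an unsaturated aldehyde, with C1 as the aldehyde carbon and O5 as its oxygen. In both members O5-C2 breaks and the ring is gone. C1-C7 drops to a single bond. C7-C2 rises to a double bond. O5-C1 rises to a double bond. The changed group is bonded directly to C2 on each side, an atom whose bonds change: on the left-hand side C2 is the saturated ring carbon bonded to O5, and on the right-hand side it is an alkene carbon of the new C7-C2 double bond.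

Neither the level nor the medium changes: each number is a reaction energy at B3LYP-D3(BJ)/def2-SVP in the gas phase; which member has the lower, that is the more negative, reaction energy is said only for differences above 1.0 kcal/mol; one definition serves both members: right-hand side less left-hand side, taken between the reactant and the product, each at its lowest located minimum; structures are not part of the comparison: reactants and products are those of B3LYP-D3(BJ)/def2-SVP, and so are the harmonic frequencies; in the zero-point-corrected energy each molecule's electronic energy is raised by the zero-point energy of its harmonic vibrations. The pentafluorophenyl member's reaction energy in electronic energy amounts to -29.2 kcal/mol, the 4-cyanophenyl member's to -27.5 kcal/mol: the pentafluorophenyl member is lower in reaction energy by 1.7 kcal/mol. In the zero-point-corrected energy the reaction energy of the pentafluorophenyl member is -29.6 kcal/mol and that of the 4-cyanophenyl member -27.9 kcal/mol, so that the pentafluorophenyl member lies 1.7 kcal/mol lower. On paper, the 4-cyanophenyl member's reaction forwards and the pentafluorophenyl member's backwards add up to an exchange, whose energy is the 4-cyanophenyl member's reaction energy less the pentafluorophenyl member's. As the kind of energy changes, the pentafluorophenyl member's reaction energy shifts by -0.4 kcal/mol, the 4-cyanophenyl member's by -0.4 kcal/mol: the difference stays at +1.7 kcal/mol, the same to the tenth. For this class the count runs over 367 pairs, which draw on 263 reactions: by size, reaction energies shift by 0.5 kcal/mol in the median and differences change by 0.1 kcal/mol; eight in ten differences change by no more than 0.3 kcal/mol; a lower member is named in electronic energy in 302 pairs; in the zero-point-corrected energy that member stays lower in 297, gives way in none, and the call is too close in 5; this pair is one of the pairs counted for the class. On a further pair from this class, carry the difference in electronic energy over unchanged; eight times out of ten the difference in the zero-point-corrected energy lies within 0.3 kcal/mol of that; the lower member stays the lower in 297 of 302 pairs that can be ranked; single reaction energies are shifted at least twice as much, 0.5 kcal/mol against 0.1 kcal/mol in the median; the counts compare one setting with the other and give no verdict on the harmonic treatment. In this pair the difference is the same to the tenth at both settings, within the rule's 0.3 kcal/mol; and the pentafluorophenyl member keeps the lower reaction energy from electronic energy to the zero-point-corrected energy.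

How often such an estimate holds was counted on some computed cases of the class; for further cases it may hold less often.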